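In the step `C1CC1[C@:8]([CH:9]=[O:3])([O-:6])[CH:5]1CC1>>C1CC1[C:8]([C@@H:9]([O-:3])[CH:5]1CC1)=[O:6]`, how far has the carbon C5 moved from its old neighbour by the time it meets its new one?

The step drawn here, read from left to right, is an alpha-ketol rearrangement of an alkoxide, a carbon group passing from the carbinol carbon to the carbonyl carbon.

What is attached to the reacting atoms? On the left, C8 carries four groups: the negatively charged oxygen O6, the carbon C9, and two cyclopropyl rings, one of them joined through C5. C9 bears a hydrogen and a double bond to O3. On the right, C5 is bonded to C9, and the negative charge stands on O3. C8 keeps its other cyclopropyl ring and has a double bond to O6.

Which bonds have to change? C5-C9 forms and C8-C5 breaks. O6-C8 rises to a double bond, and C9-O3 drops to a single bond. The open question is how the two carbon-carbon changes are shared out at the transition state.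

Two distances frame that question: a C8-C5 distance of 1.54 Å at the reactant end of the path and a C5-C9 distance of 1.53 Å at the product end of the path. The optimised saddle structure has lengths of 2.08 Å for C5-C9 and 2.04 Å for C8-C5 at the transition state, with a single imaginary frequency of 357i cm-1.

How far has each bond come in electronic terms? The bond orders are of Wiberg's kind, in the IAO basis and the charges are IAO charges, at B3LYP-D3(BJ)/ma-def2-SVP (with p functions on hydrogen). The structure carries a bond order of 0.34 for C5-C9 at the transition state beside a bond order of 0.38 for C8-C5. C8-C5 has covered 60% of the way to its product bond order, while C5-C9 has covered 35% of the way to its product bond order. Along the path C5-C9 lags behind C8-C5.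

Does the motion across the saddle share the same imbalance between the two bonds? Here, of the stretching of the two forming and breaking bonds in the imaginary mode, C8-C5 makes up 68%.

And the two carbon-oxygen bonds, which link the charge on O6 with the charge on O3? The calculation has a bond order of 1.41 for O6-C8 at the transition state and a bond order of 1.50 for C9-O3.

Which way does the charge on the travelling carbon go? C5 holds -0.15 e on C5 at the reactant end of the path and -0.21 e on C5 at the transition state.

Where on the route does this structure stand, and does anything interrupt the route? Taking both carbon-carbon bonds, the two forming and breaking bonds have made 48% of their change in bond order on average, and the transition state is central. Along the route as a whole, the path has a single stage.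

How high is the pass? Barriers are counted from the minimum at the reactant end of the path; unless something else is named they are given in electronic energy, in a conductor-like polarizable continuum model of water, at ωB97X-D/def2-TZVP//B3LYP-D3(BJ)/ma-def2-SVP (with p functions on hydrogen); the geometries were optimised in that medium too. The calculation gives a 20.2 kcal/mol barrier in electronic energy above the minimum at the reactant end of the path at ωB97X-D/def2-TZVP//B3LYP-D3(BJ)/ma-def2-SVP (with p functions on hydrogen) in a conductor-like polarizable continuum model of water.

Where does the step end, with the charge now on O3 and the new double bond at C8? The product `O=C(C1CC1)[C@@H]([O-])C1CC1` comes with a reaction energy of -5.3 kcal/mol in electronic energy between the minima at the two ends of the path at ωB97X-D/def2-TZVP//B3LYP-D3(BJ)/ma-def2-SVP (with p functions on hydrogen) in a conductor-like polarizable continuum model of water.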